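Let us start with what stands on the board: `COC[N+:6]([B-:9](Cl)(Cl)[CH2:4][CH:2]=[CH2:1])=[CH2:7]>>COC[N:6]([B:9](Cl)Cl)[CH2:7][CH2:1][CH:2]=[CH2:4]`. On the left, B9 carries two chlorines and the allyl group, attached through C4, and B9 is also bonded to N6. N6 bears a methoxymethyl group and is double-bonded to the methylene carbon C7. At the other end of the allyl group stands the methylene carbon C1, double-bonded to C2. The left side has a formal minus on B9 and a formal plus on N6; the right side has neither.

The step drawn here, read from left to right, is a transfer of the allyl group from boron to the imine carbon within the adduct of an allylborane with an imine, over a ring of six, giving an aminoborane.

Reading across the arrow, C1-C7 forms and C4-B9 breaks. C2-C4 rises to a double bond, C1-C2 drops to a single bond, and so does N6-C7. B9-N6 is drawn single on both sides, and we keep a question open for it. How long are the two reacting bonds at the saddle point? How far has each come, and where between the two ends does that point lie?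

The reacting atoms form a ring of six there, in a boat, with 2.04 Å for C1-C7 and 1.88 Å for C4-B9 at the transition state. The outer marks are C4-B9 at 1.62 Å at the reactant end of the path and C1-C7 at 1.54 Å at the product end of the path.

To speak of progress we need our measures: charges are IAO charges and bond orders are Wiberg bond orders in the IAO basis, at B3LYP-D3(BJ)/def2-SVP. C1-C7 has made 49% of its change in bond order at the transition state, and C4-B9 has made 35% of its change in bond order. On average the two forming and breaking bonds stand at 42% of their change in bond order. The saddle point is central, and the path runs in one stage.

What about the other bonds of the ring? Along the allyl chain we find a bond order of 1.33 for C2-C4 at the transition state and a bond order of 1.44 for C1-C2. Around the nitrogen, our open question gets its answer, with a bond order of 1.34 for N6-C7 and a bond order of 0.96 for B9-N6.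

Does charge collect on C7 on the way to the saddle point? The calculation has C7 with a charge of -0.04 e at the reactant end of the path and C7 with a charge of -0.10 e at the transition state. Its partner shows C1 with a charge of -0.30 e at the reactant end of the path and C1 with a charge of -0.30 e at the transition state.

Which motion carries the atoms across? The crossing is a mode with a single imaginary frequency of 459i cm-1, and of the stretching of the two forming and breaking bonds in the imaginary mode, C1-C7 makes up 65%.

Now we turn to the heights. Unless something else is named, an energy here is a free energy (low modes after Grimme, 1 M) at ωB97M-V/def2-TZVP on geometries from B3LYP-D3(BJ)/def2-SVP in the gas phase and a barrier is counted from the minimum at the reactant end of the path. The climb from the adduct comes out as a barrier of 17.0 kcal/mol above the minimum at the reactant end of the path, in free energy (low modes after Grimme, 1 M) at ωB97M-V/def2-TZVP//B3LYP-D3(BJ)/def2-SVP in the gas phase. And where does the step end? Beyond the saddle point comes a reaction energy that comes to -22.2 kcal/mol between the minima at the two ends of the path, in free energy (low modes after Grimme, 1 M) at ωB97M-V/def2-TZVP//B3LYP-D3(BJ)/def2-SVP in the gas phase.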